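I start with the bonds in `C[CH2:6]C.N[N:5](N)[CH:4]=O>>C[CH:6](C)[CH:4]=O.N[NH:5]N`. C6-C4 forms and H6-N5 forms. C6-H6 breaks and N5-C4 breaks. That is my list of four, and I stick to it.

Now the structures. On the left, C6 is the middle carbon of a three-carbon chain and carries H6. C4 is a formyl carbon bonded to N5, and N5 carries two amino groups. On the right, C4 is bonded to C6, and the former H6 is bonded to N5. The formyl group and H6 have traded places. At the saddle point, C6, H6, N5 and C4 form a ring of four atoms.

Next I fix the geometry. The saddle point and the minima on both sides were optimised at B3LYP-D3(BJ)/def2-SVP. The other two levels are single points on those geometries: M06-2X/def2-TZVP, then ωB97M-V/def2-TZVP. Two questions are open. How high is this saddle point at each level? How large is the reaction energy at each?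

I settle the convention now: what follows is electronic energy at B3LYP-D3(BJ)/def2-SVP in the gas phase wherever nothing else is named, with each barrier counted from the separated molecules.

I take the shifts, in that order of levels. In the calculation, going from B3LYP-D3(BJ)/def2-SVP to M06-2X/def2-TZVP//B3LYP-D3(BJ)/def2-SVP, in electronic energy in the gas phase, raises the barrier, counted from the separated molecules, by 4.1 kcal/mol. I move to the second single point. As computed, going from B3LYP-D3(BJ)/def2-SVP to ωB97M-V/def2-TZVP//B3LYP-D3(BJ)/def2-SVP, in electronic energy in the gas phase, raises the barrier, counted from the separated molecules, by 4.1 kcal/mol.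

Now I turn to the barriers themselves. For this saddle point, with the saddle point and the minima on both sides kept as optimised at B3LYP-D3(BJ)/def2-SVP, the barrier in electronic energy above the separated molecules in the gas phase comes to 71.6 kcal/mol at B3LYP-D3(BJ)/def2-SVP, 75.7 kcal/mol at M06-2X/def2-TZVP and 75.7 kcal/mol at ωB97M-V/def2-TZVP.

That leaves the two sides of the reaction, with the saddle point set aside. I begin with the level of the geometry. The calculation gives a reaction energy of 21.5 kcal/mol in electronic energy between the separate, relaxed molecules of the two sides at B3LYP-D3(BJ)/def2-SVP in the gas phase. Next comes a reaction energy of 17.4 kcal/mol in electronic energy between the separate, relaxed molecules of the two sides at M06-2X/def2-TZVP//B3LYP-D3(BJ)/def2-SVP in the gas phase. The third of the set is a reaction energy of 16.5 kcal/mol in electronic energy between the separate, relaxed molecules of the two sides at ωB97M-V/def2-TZVP//B3LYP-D3(BJ)/def2-SVP in the gas phase.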